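Which bonds have to be made and broken in `[CH2:9]=[N+:4]=[N-:1].C[Si](C)(C)/[CH:5]=[CH:7]/C>>C[Si](C)(C)[C@@H:5]1[N:1]=[N:4][CH2:9][C@H:7]1C`? Two bonds are new: C9-C7 forms and N1-C5 forms. C9-N4 drops to a single bond, and C7-C5 drops to a single bond. No bond breaks outright as drawn. N4-N1 is drawn as a double bond on each side of the arrow.

What does each partner bring? Diazomethane is a chain of three heavy atoms. C9 is a methylene end, N4 stands in the middle with a formal positive charge, and N1 is the other end with a formal negative charge. The alkene has the trimethylsilyl group on C5 and the methyl group on C7, and these two groups stand trans across the double bond as drawn. Each alkene carbon also carries one hydrogen.

Which end goes to which carbon? The drawn product answers that. The methylene carbon C9 is joined to C7, the carbon with the methyl group, and the terminal nitrogen N1 is joined to C5, the carbon that bears silicon. N4 takes no new partner. C5 now carries silicon, N1, C7 and one hydrogen, and C7 carries the methyl group, C9, C5 and one hydrogen.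

What does the product look like? Follow the ring as drawn: C5 to N1, N1 to N4, N4 to C9, C9 to C7, and C7 back to C5. That is a five-membered ring with a nitrogen-nitrogen double bond in it. The trimethylsilyl group and the methyl group stay outside the ring as substituents on C5 and C7, which are drawn as stereocentres with a defined configuration. Every atom of the two reactants is in the product, and the product is drawn with no formal charges.

How many steps lie on the way? The reaction as drawn is one step with one transition state. There the reacting atoms form a ring of five atoms.

How high is the barrier to it? Each number in a solvent rests on single points at the gas-phase geometries, in electronic energy at B3LYP-D3(BJ)/def2-SVP, and is set against the gas phase; the barrier is counted from the complex of the two partners; up to 0.5 kcal/mol counts as about the same. The calculation gives a barrier of 17.0 kcal/mol in the gas phase for this step.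

Acetonitrile leaves the barrier unchanged to the tenth of a kcal/mol in the conductor-like model and lowers it by 0.6 kcal/mol in SMD: the first counts as about the same as in the gas phase. Toluene raises the barrier by 0.1 kcal/mol in the conductor-like model and lowers it by 0.4 kcal/mol in SMD: both count as about the same as in the gas phase. Acetonitrile and toluene leave the barrier about where the other does, 0.1 kcal/mol apart, both in the conductor-like model.

The charges are IAO charges. The labelled atoms are C9, N4 and N1 of diazomethane and C5 and C7 of the alkene, and at them C9-C7 and N1-C5 form and C9-N4 and C7-C5 drop to a single bond. At the transition state the labelled atoms bear 0.25 e less charge, signs aside, than at the reactant end of the path. Take 100 steps computed alike whose labelled atoms bear over 0.10 e less charge, signs aside, at the transition state: acetonitrile in the conductor-like model lowers the barrier in 31 of them, leaves it about the same in 36 and raises it in 33; this step is among the 36 with about the same barrier; in SMD acetonitrile lowers this step's barrier.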